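What happens, bond by bond, in the step `Fc1ccc([C:4]#[N+:2][CH2-:8])cc1.COC[C:5]#[N:9]>>COC[C:5]1=[N:9][CH2:8][N:2]=[C:4]1c1ccc(F)cc1`, and how much energy does it take?

On the left, C4 carries a benzene ring with a fluorine atom opposite the point of attachment, and it is drawn with a triple bond to N2, which holds the formal positive charge. N2 also bears C8, a methylene end with the formal negative charge. In the second molecule, C5 and N9 make up a cyano group; C5 carries a methoxymethyl group, and N9 is the terminal atom with no substituent. Partner A is `[CH2-:8][N+:2]#[C:4]c1ccc(F)cc1`, which bears N2, C4 and C8, and partner B is `COC[C:5]#[N:9]`, which bears C5 and N9. The step drawn here, read from left to right, is a 1,3-dipolar cycloaddition of a nitrile ylide to a nitrile.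

Two bonds form, C4-C5 and C8-N9, and they join the two ends of partner A to the two ends of partner B. C5-N9 and N2-C4, drawn triple on the left, are drawn double on the right. The product is `COCC1=NCN=C1c1ccc(F)cc1`. The ring of the product has five members. What is open can be put as questions. How far have the new bonds come at the transition state? How high is the barrier? What does it take to bend the partners into shape, and which of them gives electrons to the other?

Take the transition state. Charges are IAO charges and bond orders are Wiberg bond orders in the IAO basis, at B3LYP-D3(BJ)/def2-SVP. The optimised saddle point has C4-C5 at 2.28 Å and C8-N9 at 2.32 Å at the transition state. At the other end of the path stand C4-C5 measuring 1.51 Å at the product end of the path and C8-N9 measuring 1.45 Å. In bond order, the saddle point shows a bond order of 0.28 for C4-C5 at the transition state and a bond order of 0.23 for C8-N9. For the cyano group of partner B, the same structure has a bond order of 2.59 for C5-N9. How far along does that put each new bond? C4-C5 has covered 27% of the way to its product bond order, and C8-N9 has covered 22% of the way to its product bond order. Set side by side, at the transition state, C4-C5 and C8-N9 are about equally far along, with a synchronicity of 0.90 at the transition state. Where on the path does this point lie? This is an early transition state, and along the path the bonds change in one stage.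

Now the height of the climb. For the energies, the level is ωB97M-V/def2-TZVP//B3LYP-D3(BJ)/def2-SVP in the gas phase and the energies are given in electronic energy, unless something else is named; a barrier is counted from the separated molecules. In the calculation, the barrier in electronic energy above the separated molecules in the gas phase, always with the saddle point and the minima on both sides as optimised at B3LYP-D3(BJ)/def2-SVP, comes to 2.3 kcal/mol at B3LYP-D3(BJ)/def2-SVP, 5.3 kcal/mol at M06-2X/6-311+G(d,p) and 5.3 kcal/mol at ωB97M-V/def2-TZVP.

What does the bending cost, and what pays for it? The 12.5 kcal/mol of electronic energy to distort partner A, the 6.4 kcal/mol of electronic energy to distort partner B and the electronic interaction energy of -16.6 kcal/mol between them add up to the barrier of 2.3 kcal/mol in electronic energy above the separated molecules at B3LYP-D3(BJ)/def2-SVP in the gas phase.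

Which partner gives electrons? The frontier orbitals offer one answer: the gap from the HOMO of partner A to the LUMO of partner B at B3LYP-D3(BJ)/def2-SVP, 5.6 eV, is smaller than the gap from the HOMO of partner B to the LUMO of partner A at B3LYP-D3(BJ)/def2-SVP, 6.4 eV. In the charges, partner A has given up 0.17 e of charge at the transition state, and partner B has taken up 0.17 e of charge at the transition state.

Where does the step end? It closes with a -66.0 kcal/mol reaction energy in electronic energy between the separate, relaxed molecules of the two sides at ωB97M-V/def2-TZVP//B3LYP-D3(BJ)/def2-SVP in the gas phase.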